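Every bond present at the start of each step is present at its end, and the two end points carry the same drawing, atom for atom. Each shows a turn about the single bond between two aromatic rings, through the point where they lie in one plane. A sound answer first reads each structure, noting what flanks the axis, and only then ranks the barriers.

The first structure, molecule A, is `C[C@@H]1CN(c2c(F)c(N)c3c(=O)c(C(=O)O)[cH:5][n:3](-[c:8]4[cH:4]cc(F)c[c:7]4F)[c:2]3[cH:6]2)CCN1`. Its ring nitrogen N3 belongs to a fused bicyclic core that carries a ketone, a carboxylic acid, an amino group, a fluorine and a methylpiperazine ring, and N3 holds a difluorophenyl ring through C8. Of the four atoms beside the axis of molecule A, C7 bears a fluorine, C4 bears a hydrogen, C2 belongs to a fused ring and C5 bears a hydrogen. In the flat form of molecule A C2 lines up with C4, and C5 with C7.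

The second structure, molecule B, is `O=C(O)CSc1cc[c:14]2c(o[n:9][c:13]2-[c:10]2[cH:12]ccc[c:15]2[F:11])c1Cl`. Here C13 sits in an isoxazole ring fused to a benzene ring, and that benzene ring carries a chlorine and a sulfur chain ending in a carboxylic acid. C13 is bonded to C10 of a fluorophenyl ring, and N9 lies between C13 and the ring oxygen. Next to the axis of molecule B, C15 bears a fluorine, C12 bears a hydrogen, C14 belongs to a fused ring and N9 is bare. At the saddle point C15 of molecule B faces N9 and C12 faces C14.

The third structure, molecule C, is `Cc1c(C)[cH:18][c:20]2c(nc(O)[n:19][c:22]2-[c:21]2[cH:16]ccc[c:17]2F)c1C#N`. Here C22 sits in a pyrimidine ring bearing a hydroxyl group on the carbon between its nitrogens, fused to a benzene ring with a pair of methyl groups and a nitrile. C22 is bonded to C21 of a fluorophenyl ring. Next to the axis of molecule C, C17 bears a fluorine, C16 bears a hydrogen, C20 belongs to a fused ring and N19 is bare. Going through the plane brings C20 of molecule C past C16 and N19 past C17.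

They differ far from the moving part too, and the numbers hold all of it.

How do the barriers rank? Energies are electronic, for the gas phase, and a barrier counts from the starting minimum. Behind the numbers is a neural network potential, OrbMol v2, built to match ωB97M-V/def2-TZVPD; each barrier comes from one starting conformer only. One saddle point was located for each; other ways were not computed.

The first climb reaches a saddle point 18.7 kcal/mol above the start for molecule A. The angle between the two ring planes of molecule A is about 85° before the turn, 13° at the saddle point and about 85° after the turn. H6···H4 of molecule A at 1.88 Å is the closest contact on its side at the saddle point. The two minima of molecule A lie 0.0 kcal/mol apart, too little to call one the lower.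

The second climb amounts to a barrier of 2.9 kcal/mol for molecule B. The twist about C10-C13 of molecule B moves from about 50° through 0° at the saddle point to about 50°. F11···N9 of molecule B at 2.61 Å is the closest contact on its side at the saddle point. The two minima of molecule B lie 0.1 kcal/mol apart, too little to call one the lower.

The third climb ends at a 12.6 kcal/mol barrier for molecule C. The twist of one ring against the other of molecule C is about 60° before the turn, 4° at the saddle point and about 60° after the turn. H18···H16 of molecule C at 1.61 Å is the closest contact on its side at the saddle point. Start and end of molecule C differ by 0.0 kcal/mol and count as level.

The barriers rise in the order molecule B, molecule C, molecule A.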